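Look first at what the drawing gives you. The ketene `O=[C:3]=[CH:6]F` carries a fluorine and a hydrogen on its terminal carbon C6, and its central carbon C3 still holds the oxygen. The aldehyde `FC(F)C[CH:7]=[O:8]` has a hydrogen and a difluoroethyl group on its carbonyl carbon C7, and O8 is its carbonyl oxygen. What has to happen? Two bonds form, C6-C7 and C3-O8. C6-C3 drops to a single bond, and C7-O8 drops to a single bond. The product `O=C1O[C@@H](CC(F)F)[C@@H]1F` is a four-membered lactone.

So what would you make of these structures with no calculation at hand? Let me give you the reasoning of a forecaster who saw only the structures. The forecaster reasoned that C3 should be the electrophilic end of the ketene. It thought that the fluorine on C6 should strengthen that polarization. The lone pairs of O8 were expected to make the natural first contact with C3, and the contact between C6 and C7 was expected to lag. The forecaster pictured the ring then closing by attack of C6 on C7. It reasoned that no separate minimum should appear in the gas phase. The forecaster concluded that the path should run in two stages through one saddle, with C3-O8 leading. It judged that the transition state would sit centrally along the path. How costly should the crossing be? The forecaster assumed that a ketene and an aldehyde should react reluctantly with no Lewis acid present. It thought that the difluoroethyl group should make the first contact costlier while the fluorine on the ketene should ease it. It guessed a figure for the barrier from those considerations.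

Now to the path itself. You are about to meet numbers, and two conventions come with them. Barriers are counted from the complex of the two partners; unless something else is named they are given in electronic energy, in the gas phase, at B3LYP-D3(BJ)/def2-SVP. Charges are IAO charges and bond orders are Wiberg bond orders in the IAO basis.

Where does the transition state lie? The transition state comes at 24% of the stretch of the path in which the bonds change. The blind forecast that the transition state would be central does not hold: judged by how far the bond changes have come, the transition state is early. Now take the two forming bonds at the next point along the path. 25% into the stretch of the path in which the bonds change, the electronic energy at B3LYP-D3(BJ)/def2-SVP in the gas phase stands at 15.6 kcal/mol above the complex of the two partners; C6-C7 is 2.39 Å long (bond order 0.25), C3-O8 is 1.83 Å long (0.40).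

How high is the climb? The calculation arrives at a barrier in electronic energy above the complex of the two partners at B3LYP-D3(BJ)/def2-SVP in the gas phase that comes to 15.6 kcal/mol. Beside it stands a barrier in electronic energy above the complex of the two partners at ωB97M-V/def2-TZVP//B3LYP-D3(BJ)/def2-SVP in the gas phase that comes to 17.3 kcal/mol. As for the height, the blind forecast of 27.0 kcal/mol for the barrier in electronic energy above the complex of the two partners at B3LYP-D3(BJ)/def2-SVP in the gas phase lies 11.4 kcal/mol over the calculated value.

Keep your eyes on the same two distances and the same two bond orders as the path runs on toward the product end. 74% into the stretch of the path in which the bonds change, the electronic energy at B3LYP-D3(BJ)/def2-SVP in the gas phase stands at 10.2 kcal/mol below the complex of the two partners; C6-C7 is 1.80 Å long (bond order 0.83), C3-O8 is 1.40 Å long (0.93).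

And the shape of the path? The blind forecast that the path would run in two stages does not hold: along the path the bonds change in one stage.

That leaves the sequence. C3-O8 reaches half of its change at 32% of the stretch of the path in which the bonds change. C6-C7 reaches half of its change at 39% of that stretch. The blind forecast that C3-O8 would change before C6-C7 along the path has the numbers leaning its way: they put C3-O8 ahead, though not by enough on every measure for a firm call.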